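On the left of the step, `COC(=O)[c:8]1c(=O)o[cH:3][cH:5][cH:2]1` carries an ester group on C8. The ring carbonyl carbon stands on one side of C8 and C2 on the other. C3 carries one hydrogen and is bonded to the ring oxygen and to C5. In `c1coc([CH:6]=[CH2:1])c1`, a furan ring is bonded to C6 through the furan carbon next to its oxygen, and C1 is a methylene end, double-bonded to C6. The right side is the single molecule `COC(=O)[C@:8]12C(=O)O[C@H:3]([CH:5]=[CH:2]1)[CH2:1][C@@H:6]2c1ccco1`.

As drawn, from left to right, this step is a Diels-Alder reaction of a 2-pyrone with an alkene.

Which bonds are new on the product side? C8-C6 forms, joining the ester-bearing ring carbon to the furan-bearing carbon of the alkene. C3-C1 forms, joining the ring carbon next to the ring oxygen to the methylene end.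

Which bonds are gone? As drawn, none breaks outright. C8-C2, C5-C3 and C6-C1 are double bonds on the left, and each drops to a single bond. C2-C5 rises to a double bond.

What does the product look like around these atoms? The carbons C8, C6, C3 and C1 each have four single bonds. Three links of two atoms each join C8 and C3: C2 and C5, C6 and C1, and the ring carbonyl carbon and the ring oxygen. C8 has no hydrogen, C6 and C3 have one each, and C1 has two. The drawing of the product fixes the configuration at C8, C3 and C6.

The comparison is of electronic energies in the gas phase; each reaction energy is taken between the separate, relaxed molecules of the two sides; one set of geometries, optimised at B3LYP-D3(BJ)/def2-SVP, serves both levels.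

This step's reaction energy reads -24.5 kcal/mol at M06-2X/def2-TZVP and -29.6 kcal/mol at ωB97M-V/def2-TZVP; that is a shift of -5.1 kcal/mol.

Over 317 counted steps of this class, the median shift is -4.1 kcal/mol, with eight of ten between -4.7 kcal/mol and -3.5 kcal/mol; this step is among those counted and lies under that span.

Given a further step of the class, take 4.1 kcal/mol off its reaction energy at M06-2X/def2-TZVP to estimate the one at ωB97M-V/def2-TZVP, with a margin of 0.6 kcal/mol, as far as that span reaches from the median; that margin is on the change of level alone.

Applied to this step, the rule turns -24.5 kcal/mol into -28.6 kcal/mol (less 4.1 kcal/mol); at ωB97M-V/def2-TZVP the calculation gives -29.6 kcal/mol; 1.0 kcal/mol apart, outside the margin.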